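How far along its path does the saddle point of this step lie, and where does that place the step among its like? At the reactant end of the path, before any bond has started to change, there is one molecule, `C=[C:6]1[O:1][C:2](=O)[C@:7]1(C)c1ccccn1`, a beta-lactone with a ring of four atoms: C6, O1, C2 and C7. The reaction as drawn is `C=[C:6]1[O:1][C:2](=O)[C@:7]1(C)c1ccccn1>>C=[C:6]=[O:1].C[C:7](c1ccccn1)=[C:2]=O`. The step drawn here, read from left to right, is a [2+2] cycloreversion of a 4-alkylidene beta-lactone to two ketenes.

The answer starts with a walk round the ring. O1 is the ring oxygen, bonded to C6 and to C2. C2 is the carbonyl carbon of the lactone and carries its exocyclic oxygen. C6 carries the methylene end through an exocyclic double bond and bears no other group. C7 is a quaternary carbon, a stereocentre as drawn, bonded to C6 and C2 within the ring and bearing a methyl group and a pyridine ring outside it. The pyridine ring is joined to C7 through the carbon next to its nitrogen, so that nitrogen stands two bonds from C7. O1 bears no group at all.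

All four bonds that change are ring bonds. Two of them break, C7-C6 and C2-O1, and these two share no atom. The other two stay in place: C7-C2 rises to a double bond, and O1-C6 rises to a double bond. One molecule thus becomes two. The piece holding C6 and O1 departs as `C=[C:6]=[O:1]`, ketene itself, in which C6 is double-bonded to the methylene end and to O1. The piece holding C7 and C2 departs as `C[C:7](=[C:2]=O)c1ccccn1`, a ketene in which C7 bears the methyl group and the pyridine ring, and C2 keeps its carbonyl oxygen. C7 has three neighbours in this product and is a stereocentre in the reactant alone. The quantity to follow along the path is the change in the two breaking bonds, C7-C6 and C2-O1.

At B3LYP-D3(BJ)/def2-SVP in the gas phase: electronic energies, counted from the minimum at the reactant end of the path; a bond's progress is the share made of its change in Wiberg bond order between the path's two ends. The step has a barrier of 48.2 kcal/mol and a reaction energy of +19.7 kcal/mol. At the saddle point C7-C6 measures 1.75 Å (bond order 0.61) and C2-O1 measures 2.34 Å (bond order 0.13). The 53 steps of its class, computed alike, have a median of 57% for how far the two breaking bonds have come at the saddle point, and eight of ten lie between 54% and 62%; here it is 62% on the mean: this step lies at the upper edge of that span, within a point of its end. Halved at the median of their reaction energies, +24.5 kcal/mol, these steps show a median of 60% at the saddle points of the less uphill half and of 56% in the other half: in this class the bonds have come further at the saddle points of the less uphill steps; this step is of the less uphill half. Beside two other classes computed alike, from the most downhill on, each with its median reaction energy and the median of how far the bonds have come at its saddle points: 244 steps of the kind a [4+2] cycloaddition of an alpha-oxoketene with an alkyne to a 4H-pyran-4-one: -58.4 kcal/mol, 24%; 75 steps of the kind a transfer of two hydrogens from formic acid to an imine, drawn as one step: -19.4 kcal/mol, 50%; this step's own class, 53 steps: +24.5 kcal/mol, 57%. In 0 of every 100 steps of this step's class the bond that stands in C7-C6's place is further along at the saddle point than the one in C2-O1's, in 98 the other way round; in 2 the two are level or no call can be made; in this step C2-O1 is the further along. Eight of ten or more of the steps of this step's class keep within 5 points of its median; allow for as much on a next step of the class.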